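I start with the bonds in `C[S:4](C)=O.C1CCC([C:3](=[O:2])[O:1][OH:6])C1>>C[S:4](C)(=O)=[O:6].C1CCC([C:3]([OH:2])=[O:1])C1`: S4-O6 forms, H6-O2 forms, O6-H6 breaks, O6-O1 breaks. As drawn, from left to right, this step is an oxidation of a sulfoxide to a sulfone by a peracid. So O6 leaves O1 and ends on S4. H6 leaves O6 and ends on O2. O1-C3 rises to a double bond. C3-O2 drops to a single bond. The five-membered carbon ring of the peracid stays as drawn on both sides.

I have one saddle point to look at. How high is it? Does that height stay put when I change the kind of energy? Does it stay put when I change the level on the same geometries?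

I fix my terms now. The level is ωB97M-V/def2-TZVP//B3LYP-D3(BJ)/def2-SVP in the gas phase and the energies are given in electronic energy, unless something else is named; a barrier is counted from the separated molecules. My reference point for this step is an 18.0 kcal/mol barrier in electronic energy above the separated molecules at ωB97M-V/def2-TZVP//B3LYP-D3(BJ)/def2-SVP in the gas phase.

Now I walk through the kinds of energy, one at a time. Zero-point energy comes next, and I write down an 18.0 kcal/mol barrier in electronic energy with zero-point energy above the separated molecules at ωB97M-V/def2-TZVP//B3LYP-D3(BJ)/def2-SVP in the gas phase. Going on to enthalpy, I note an 18.0 kcal/mol barrier in enthalpy above the separated molecules at ωB97M-V/def2-TZVP//B3LYP-D3(BJ)/def2-SVP in the gas phase.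

The free energy of activation is the gap in free energy between the saddle point and the separated molecules, at a chosen temperature and standard state. For this step the calculation has a 28.7 kcal/mol barrier in free energy (harmonic, 1 atm) above the separated molecules at ωB97M-V/def2-TZVP//B3LYP-D3(BJ)/def2-SVP in the gas phase. I switch the treatment of the low modes and take a 30.4 kcal/mol barrier in free energy (low modes after Grimme, 1 atm) above the separated molecules at ωB97M-V/def2-TZVP//B3LYP-D3(BJ)/def2-SVP in the gas phase. Then I change the standard state. The harmonic treatment now gives a 26.8 kcal/mol barrier in free energy (harmonic, 1 M) above the separated molecules at ωB97M-V/def2-TZVP//B3LYP-D3(BJ)/def2-SVP in the gas phase. The treatment after Grimme now gives a 28.5 kcal/mol barrier in free energy (low modes after Grimme, 1 M) above the separated molecules at ωB97M-V/def2-TZVP//B3LYP-D3(BJ)/def2-SVP in the gas phase.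

Next I hold the geometries and change the level. Keeping the structures of the saddle point and of the minima on both sides as B3LYP-D3(BJ)/def2-SVP gave them, the barrier in electronic energy above the separated molecules in the gas phase is 6.1 kcal/mol at B3LYP-D3(BJ)/def2-SVP, 6.9 kcal/mol at B3LYP-D3(BJ)/def2-TZVP, 21.2 kcal/mol at M06-2X/def2-TZVP, 17.3 kcal/mol at ωB97X-D/def2-TZVP and 18.0 kcal/mol at ωB97M-V/def2-TZVP. I take the shifts one pair at a time. I begin with the pair that shares a functional: set against B3LYP-D3(BJ)/def2-SVP, B3LYP-D3(BJ)/def2-TZVP//B3LYP-D3(BJ)/def2-SVP moves the barrier, counted from the separated molecules, by 0.8 kcal/mol, which counts as about the same, both in electronic energy in the gas phase. Now a different functional: set against B3LYP-D3(BJ)/def2-SVP, M06-2X/def2-TZVP//B3LYP-D3(BJ)/def2-SVP raises the barrier, counted from the separated molecules, by 15.1 kcal/mol, both in electronic energy in the gas phase. I finish the comparison with one more: set against B3LYP-D3(BJ)/def2-SVP, ωB97X-D/def2-TZVP//B3LYP-D3(BJ)/def2-SVP raises the barrier, counted from the separated molecules, by 11.2 kcal/mol, both in electronic energy in the gas phase.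

Where does the step lead? The path shows a reaction energy of -65.4 kcal/mol in electronic energy between the minima at the two ends of the path at B3LYP-D3(BJ)/def2-SVP in the gas phase. The step has a reaction energy of -79.7 kcal/mol in electronic energy between the minima at the two ends of the path at ωB97M-V/def2-TZVP//B3LYP-D3(BJ)/def2-SVP in the gas phase.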